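In the step `CCC(=O)[C:9]#[N+:6][S-:7].Fc1cccc([CH:3]=[O:5])c1>>CCC(=O)[C:9]1=[N:6][S:7][C@@H:3](c2cccc(F)c2)[O:5]1`, a propanoyl group sits on C9, the carbon end of the nitrile sulfide, and a phenyl ring with a fluorine meta to its point of attachment sits on C3, the carbonyl carbon of the aldehyde. C3 also bears one hydrogen. N6 carries the formal positive charge as drawn and S7 the formal negative charge. Two new bonds are drawn: C9-O5 joins the carbon end of the nitrile sulfide to the carbonyl oxygen, and S7-C3 joins its sulfur end to the carbonyl carbon. O5-C3 drops to a single bond, and C9-N6 is drawn triple on the left and double on the right. The product `CCC(=O)C1=NS[C@@H](c2cccc(F)c2)O1` holds a five-membered ring. The step drawn here, read from left to right, is a 1,3-dipolar cycloaddition of a nitrile sulfide to a carbonyl group.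

The saddle point of this step and the minima on both sides were optimised at B3LYP-D3(BJ)/def2-SVP, and every other level here is a single point on those geometries. How high does the barrier stand at the geometry's own level? What number does each of the other levels give for this same saddle point, and how far does each lie from the geometry's own level? The setting, unless another is named: electronic energy, B3LYP-D3(BJ)/def2-SVP, the gas phase, with a barrier measured from the separated molecules.

The geometry's own level comes first, with a 2.0 kcal/mol barrier in electronic energy above the separated molecules at B3LYP-D3(BJ)/def2-SVP in the gas phase. Taking the same structures to the next level, the calculation has a 10.7 kcal/mol barrier in electronic energy above the separated molecules at B3LYP/def2-SVP//B3LYP-D3(BJ)/def2-SVP in the gas phase. The third level, with a functional and a basis set of its own, gives this saddle point a 7.5 kcal/mol barrier in electronic energy above the separated molecules at ωB97X-D/6-311+G(d,p)//B3LYP-D3(BJ)/def2-SVP in the gas phase.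

Now the reaction energies, taken in the same order of levels. For the step as a whole, the geometry's own level has a reaction energy that comes to -30.3 kcal/mol in electronic energy between the separate, relaxed molecules of the two sides at B3LYP-D3(BJ)/def2-SVP in the gas phase. The next level carries a reaction energy that comes to -22.6 kcal/mol in electronic energy between the separate, relaxed molecules of the two sides at B3LYP/def2-SVP//B3LYP-D3(BJ)/def2-SVP in the gas phase. The third level closes the series with a reaction energy that comes to -34.3 kcal/mol in electronic energy between the separate, relaxed molecules of the two sides at ωB97X-D/6-311+G(d,p)//B3LYP-D3(BJ)/def2-SVP in the gas phase.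

What remains is the distance of each other level from the geometry's own for the barrier, again in the same order. At B3LYP-D3(BJ)/def2-SVP, in electronic energy, the D3(BJ) dispersion term lowers the barrier, counted from the separated molecules, by 8.7 kcal/mol. Going from B3LYP-D3(BJ)/def2-SVP to ωB97X-D/6-311+G(d,p)//B3LYP-D3(BJ)/def2-SVP, in electronic energy in the gas phase, raises the barrier, counted from the separated molecules, by 5.5 kcal/mol.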